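Start at the reactant end of the path, with every bond as drawn. Here is the whole step: `Clc1ccc[n:5]c1.Clc1ccc([C:8](=[O:9])[O:1][OH:7])cc1>>Clc1ccc[n+:5]([O-:7])c1.Clc1ccc([C:8]([OH:9])=[O:1])cc1`. The step drawn here, read from left to right, is an oxidation of a pyridine at nitrogen to its N-oxide by a peracid.

Take the left side in turn. You have `Clc1ccc[n:5]c1`, a six-membered ring with one nitrogen, N5, and a chlorine on a ring carbon. Beside it stands `[O:9]=[C:8]([O:1][OH:7])c1ccc(Cl)cc1`, a benzene ring that carries a chlorine and the carbon C8. C8 holds O9 by a double bond and O1 by a single bond. O1 is joined to O7, and O7 carries H7.

Now compare the right side. In `[O-:7][n+:5]1cccc(Cl)c1` N5 carries O7, with a formal plus charge on N5 and a formal minus charge on O7. In `[O:1]=[C:8]([OH:9])c1ccc(Cl)cc1` C8 holds O1 by a double bond and O9 by a single bond, and the former H7 stands on O9.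

Read the difference between the two sides and you have the bonds that must change. N5-O7 forms and H7-O9 forms, while O7-H7 breaks and O7-O1 breaks. That makes two bonds that form and two that break. At C8, C8-O9 drops to a single bond and O1-C8 rises to a double bond. Notice that O7 stands in three of the four bonds that form or break, and H7 in two.

To follow the path you need two conventions. By bond order is meant the Wiberg bond order in the IAO basis, by charge the IAO charge. For the energies, read every energy as electronic energy at B3LYP-D3(BJ)/def2-SVP in the gas phase unless the sentence names something else, and every barrier as measured from the complex of the two partners.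

Now look at the bonds to O7, namely N5-O7, O7-H7 and O7-O1, along with H7-O9. 26% of the way along the stretch of the path in which the bonds change the electronic energy at B3LYP-D3(BJ)/def2-SVP in the gas phase lies 23.4 kcal/mol above the complex of the two partners; N5-O7 measures 1.96 Å (bond order 0.30), H7-O9 measures 1.65 Å (0.14), O7-H7 measures 1.00 Å (0.72), O7-O1 measures 1.72 Å (0.65).

Where on the stretch that carries N5-O7 and O7-O1 does the transition state lie? The transition state lies at 44% of the stretch of the path in which the bonds change.

How high does the path reach as O7 passes from O1 to N5? The calculation gives a barrier of 25.4 kcal/mol at B3LYP-D3(BJ)/def2-SVP in the gas phase, in electronic energy, above the complex of the two partners. A second calculation assigns the step a barrier of 30.6 kcal/mol at ωB97M-V/def2-TZVP//B3LYP-D3(BJ)/def2-SVP in the gas phase, in electronic energy, above the complex of the two partners.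

How far have N5-O7, H7-O9, O7-H7 and O7-O1 come at that point? Early or late is judged here by the bond orders: on average the four forming and breaking bonds have come 29% of their way at the transition state (early under 40%, late over 60%), which makes it early; the place on the way, in per cent of the stretch, is a second measure.

Do the four bonds at O7 and H7 change together or one after the other? Along the path N5-O7 changes before O7-H7, and along the path O7-O1 changes before H7-O9. In the calculation, the path runs in one stage.

Now turn to O7-O1 and H7-O9 once more. 74% of the way along the stretch of the path in which the bonds change the electronic energy at B3LYP-D3(BJ)/def2-SVP in the gas phase lies 17.5 kcal/mol above the complex of the two partners; N5-O7 measures 1.55 Å (bond order 0.86), H7-O9 measures 1.48 Å (0.27), O7-H7 measures 1.09 Å (0.58), O7-O1 measures 2.14 Å (0.13). From the point at 74% of that stretch the energy has 47.0 kcal/mol yet to fall to the minimum at the product end of the path. For the step as drawn, the computed figure is a -29.5 kcal/mol reaction energy at B3LYP-D3(BJ)/def2-SVP in the gas phase, in electronic energy, between the minima at the two ends of the path.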